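`[H]/N=C1\O[C@H:3]([CH3:8])[C@@H:7]1[NH2:9]`

At the saddle point the reacting atoms close a ring of six: H8, C8, C3, C7, N9 and H9. All the bonds that change lie on this ring.

What does the reactant offer to that ring? In `[H]/N=C1\O[C@H:3]([CH3:8])[C@@H:7]1[NH2:9]` the carbon C3 carries the methyl carbon C8 and is joined to C7, which carries the amino nitrogen N9. H8 is one of the hydrogens on C8, and H9 is one of the hydrogens on N9.

Which bonds must change to reach the products? The whole step is `[H]/N=C1\O[C@H:3]([CH3:8])[C@@H:7]1[NH2:9]>>[H]/N=C(O[CH:3]=[CH2:8])/[CH:7]=[N:9]\[H].[H][H]`. Going round the ring, C8-H8 breaks, C3-C7 breaks and N9-H9 breaks, while H8-H9 forms and leaves as the hydrogen molecule `[H][H]`. C8-C3 rises to a double bond, and C7-N9 rises to a double bond. The four-membered ring of the reactant is thereby opened, and what remains is the open chain `[H]/[N:9]=[CH:7]\C(=N\[H])O[CH:3]=[CH2:8]`, in which the oxygen holds a vinyl group made of C3 and C8.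

Three bonds are given up and one new bond is made in the same step. How high is the barrier for that, and what does the step cost from end to end? One convention comes ahead of any energy: unless something else is named, an energy here is an electronic energy at B3LYP-D3(BJ)/def2-SVP in the gas phase, and a barrier is counted from the minimum at the reactant end of the path.

For the climb to the saddle point the calculation gives a 76.0 kcal/mol barrier in electronic energy above the minimum at the reactant end of the path at B3LYP-D3(BJ)/def2-SVP in the gas phase. Between the ends of the path it gives a reaction energy in electronic energy between the minima at the two ends of the path at B3LYP-D3(BJ)/def2-SVP in the gas phase that comes to 37.1 kcal/mol.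

How far do these numbers move when the energies are taken at another level, as single points on the same optimised geometries? For the climb the calculation then gives a 78.1 kcal/mol barrier in electronic energy above the minimum at the reactant end of the path at B3LYP/def2-SVP//B3LYP-D3(BJ)/def2-SVP in the gas phase. Set against the level of the geometry, going from B3LYP-D3(BJ)/def2-SVP to B3LYP/def2-SVP//B3LYP-D3(BJ)/def2-SVP, in electronic energy in the gas phase, raises the barrier, counted from the minimum at the reactant end of the path, by 2.1 kcal/mol. For the step as a whole the calculation finds a reaction energy in electronic energy between the minima at the two ends of the path at B3LYP/def2-SVP//B3LYP-D3(BJ)/def2-SVP in the gas phase that comes to 36.6 kcal/mol.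

What does the remaining level make of the same saddle point? The calculation gives an 84.2 kcal/mol barrier in electronic energy above the minimum at the reactant end of the path at M06-2X/def2-TZVP//B3LYP-D3(BJ)/def2-SVP in the gas phase. For the ends of the path it gives a reaction energy in electronic energy between the minima at the two ends of the path at M06-2X/def2-TZVP//B3LYP-D3(BJ)/def2-SVP in the gas phase that comes to 39.2 kcal/mol. As for the barrier beside that of the geometry's own level, going from B3LYP-D3(BJ)/def2-SVP to M06-2X/def2-TZVP//B3LYP-D3(BJ)/def2-SVP, in electronic energy in the gas phase, raises the barrier, counted from the minimum at the reactant end of the path, by 8.2 kcal/mol.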